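The bonds to be made and broken, by their atom labels, stand in this drawing: `CC(C)([CH:8]=[O:9])[CH:7](N)[OH:3]>>CC(C)([CH2:8][OH:9])[C:7](N)=[O:3]`. The steps classed with this one are steps that start from one molecule, taken from two public data sets and computed anew; they share one pattern of bonds with it: a carbon-hydrogen bond forms, a hydrogen-oxygen bond forms, a carbon-hydrogen bond breaks, a hydrogen-oxygen bond breaks, a carbon-oxygen single bond becomes a double bond and a carbon-oxygen double bond becomes a single bond. Membership goes by the changing bonds and by which of them share an atom, not by what else the molecule bears; the largest member has 10 non-hydrogen atoms.

C8-H7 and O9-H3 have to be made; C7-H7 and O3-H3 have to be broken. H7 is exchanged between two carbons and H3 between two oxygens. The starting molecule is an open chain of eight non-hydrogen atoms, built around one central carbon that bears no hydrogen. That carbon carries two methyl groups and two arms. One arm is an aldehyde: C8 is the carbonyl carbon, double-bonded to O9 and bearing a hydrogen of its own. The other arm is C7, which carries an amino group, the hydrogen H7 and the hydroxyl oxygen O3, with H3 on O3. C7 and C8 are joined only through the central carbon, with one atom between them. C7-O3 rises to a double bond and C8-O9 drops to a single bond. At the saddle point the reacting atoms C7, H7, C8, O9, H3 and O3 form a ring of six atoms. In the product, an isomer of the starting molecule, C7 is the carbonyl carbon of a primary amide with O3 as its oxygen, and C8 is the carbon of a primary alcohol, bearing two hydrogens and the hydroxyl group on O9.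

In this class one molecule passes through the saddle point; its barriers here are measured from the minimum at the reactant end of the path, at B3LYP-D3(BJ)/def2-SVP, on that level's own geometries and harmonic frequencies, the gas ideal at 1 atm, 298.15 K. A free energy of activation holds more than the electronic barrier: the changes in zero-point energy and thermal enthalpy, and the entropy change times minus the temperature. This step's barrier: 43.4 kcal/mol in electronic energy, 40.7 kcal/mol in free energy; the correction is -2.7 kcal/mol. Four in five of 76 counted steps of the class show a correction from -4.3 kcal/mol to -2.5 kcal/mol, median -3.2 kcal/mol; this step's correction lies inside that range. With only the electronic barrier of a further step in hand: take off 3.2 kcal/mol, keep 1.1 kcal/mol as margin; at least four of five counted steps lay inside. The rule's answer for this step is 40.2 kcal/mol, the calculated barrier 40.7 kcal/mol; they part by 0.5 kcal/mol: inside the margin.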